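In the reaction `C[Si](C)(C)[C:7](C)=[N+:2]=[N-:3].Br[C:1]#[CH:4]>>C[Si](C)(C)[C@:7]1(C)[N:2]=[N:3][CH:4]=[C:1]1Br`, the ring of atoms in which the bonds change at the saddle point holds five atoms: C7, N2, N3, C4 and C1. The step drawn here, read from left to right, is a 1,3-dipolar cycloaddition of a diazo compound to an alkyne.

The diazo compound `C[C:7](=[N+:2]=[N-:3])[Si](C)(C)C` supplies three of these atoms, in the chain C7, N2, N3. C7 is the carbon of this chain: it bears a methyl group and a trimethylsilyl group, and it stands in a double bond to N2. N2 is the middle nitrogen, drawn with a formal positive charge. N3 is the terminal nitrogen, drawn with a formal negative charge, and it bears no substituent. The alkyne `[CH:4]#[C:1]Br` supplies the other two atoms, C1 and C4, joined by a triple bond. C1 bears the bromine atom and C4 bears the hydrogen atom.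

Two bonds form, C7-C1 and N3-C4: the carbon of the diazo compound joins the brominated end of the alkyne, and the terminal nitrogen joins the end with the hydrogen atom. C7-N2 drops to a single bond, and C1-C4 drops to a double bond. N2-N3 is drawn as a double bond on both sides of the reaction.

New in the product `C[C@@:7]1([Si](C)(C)C)[N:2]=[N:3][CH:4]=[C:1]1Br` is a ring closed by the two new bonds, drawn without formal charges. C7 now bears four substituents, the methyl group, the trimethylsilyl group, N2 and C1, and the drawing gives it a defined configuration. The bromine atom on C1 and the hydrogen atom on C4 stand at the carbon-carbon double bond of the ring.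

Both barriers count from the separated molecules, at B3LYP-D3(BJ)/def2-SVP in the gas phase, with geometries and harmonic frequencies of that level; in this class two molecules meet at the saddle point. Added here is the change in zero-point energy, the energy that a molecule's vibrations keep even at absolute zero. In electronic energy 8.5 kcal/mol, with zero-point energy 9.4 kcal/mol: this reaction's correction comes to +0.9 kcal/mol. Over 227 counted reactions of the class: a median of +0.8 kcal/mol, +0.5 kcal/mol to +1.2 kcal/mol for four in five. For a further reaction of the class: its electronic barrier plus 0.8 kcal/mol, margin 0.4 kcal/mol: enough in at least four of five counted reactions. Here: 8.5 kcal/mol plus 0.8 kcal/mol makes 9.3 kcal/mol, against 9.4 kcal/mol computed: 0.1 kcal/mol apart, inside the margin.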